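Look at what is drawn: `c1cc(ccc1OC)C1=NN(C(=O)C)[C@H](C1)c1n(c(CCCC)n[c:3]1[Cl:8])C.c1cc[c:7](cc1)[O-:6]>>C(CCc1n[c:3]([O:6][c:7]2ccccc2)c(n1C)[C@H]1CC(c2ccc(cc2)OC)=NN1C(C)=O)C.[Cl-:8]`. On the left, C3 bears Cl8. C3 is bonded to a ring nitrogen on one side and, on the other, to a ring carbon that carries a second ring, which holds an acetyl group on nitrogen and a methoxyphenyl group on carbon. The ring in question has five members, two of them nitrogen. Further off in that ring stand a butyl group on carbon and a methyl group on the other nitrogen. The partner carries its negative charge on O6, and O6 is bonded to C7 of a phenyl ring. On the right, C3-O6 forms, C3-Cl8 breaks, and chloride leaves.

As drawn, the step is an attack of an anion on an aromatic carbon that carries a halogen.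

So what is the barrier here: one number or several? In what kind of energy do you give it, and from where do you count? A word on the terms: counting starts at the separate molecules, in gas-phase electronic energy, where nothing else is named. The neural network potential OrbMol v2 provided both energies and geometries.

How high, then, is the saddle point? The calculation finds a barrier that comes to 16.1 kcal/mol in electronic energy above the separate molecules. The path started from a single starting conformer.

Now change the kind of energy. In the treatment of low modes after Grimme, each vibration's entropy lies between that of a harmonic oscillator and that of a free rotor, the softer vibrations closer to the rotor, while zero-point energy and enthalpy stay harmonic. Free energy (low modes after Grimme, 298 K, 1 atm) instead of electronic energy raises the barrier counted from the isolated molecules by 13.7 kcal/mol. What do you quote now? You quote a barrier that comes to 29.8 kcal/mol in free energy above the separated molecules.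

Next question: from where do you count? All of the above counts from the separate molecules. The other zero is the two partners held as one bound pair. Now the computed value is a barrier that comes to 46.7 kcal/mol in electronic energy above the complex of the two partners. The electronic barrier is 30.6 kcal/mol higher from the complex of the two partners than from the separate molecules. Beside it stands a barrier that comes to 45.1 kcal/mol in free energy above the partners' complex.

Where does the step lead? The step has a reaction energy that comes to -12.3 kcal/mol in electronic energy between the minima at either end, where the products stay together as one complex (a count from the complex of the reactants, not from the separated molecules). The potential stands in for ωB97M-V with def2-TZVPD. A shift fitted to DFT on like steps lowered the energy of the saddle point by three tenths of a kcal/mol.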